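`COC[C@H:2](C)[CH2:7][O:5][C:3](SC)=[S:1]`

C2 is a tertiary carbon: it carries a methyl group, a methoxymethyl arm, the hydrogen H2 and the methylene carbon C7. C7 is bonded to O5, and O5 to C3, which also bears a methylthio group and the doubly bonded sulfur S1. The reaction as drawn is `COC[C@H:2](C)[CH2:7][O:5][C:3](SC)=[S:1]>>COC[C:2](C)=[CH2:7].CS[C:3](=[O:5])[SH:1]`. The step drawn here, read from left to right, is a Chugaev elimination. H2 passes from C2 to S1: H2-S1 forms, while H2-C2 and C7-O5 break. C2-C7 rises to a double bond, O5-C3 rises to a double bond, and C3-S1 drops to a single bond. At the transition state the reacting atoms form a ring of six atoms.

From these structures the forecaster expected a concerted passage with no intermediate and no charge separation of consequence. The forecaster reasoned that this would keep the barrier beneath those of ionic fragmentations. It reasoned that partly breaking a carbon-hydrogen and a carbon-oxygen bond at once would still cost energy. The forecaster thought that the tertiary carbon and the disubstituted alkene would lower the barrier slightly. Turning a thiocarbonyl into a carbonyl was expected to be strongly favourable. The forecaster judged that the remaining bond changes would be mildly endothermic. The forecaster concluded that the gain in carbonyl strength would place the separated products below the reactant.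

Barriers are counted from the reactant at its lowest located minimum; unless something else is named they are given in electronic energy, in the gas phase, at ωB97M-V/def2-TZVP//B3LYP-D3(BJ)/def2-SVP. The calculation finds a 45.5 kcal/mol barrier in electronic energy above the reactant at its lowest located minimum at ωB97M-V/def2-TZVP//B3LYP-D3(BJ)/def2-SVP in the gas phase. The blind forecast of 33.0 kcal/mol for the barrier in electronic energy above the reactant at its lowest located minimum at ωB97M-V/def2-TZVP//B3LYP-D3(BJ)/def2-SVP in the gas phase lies 12.5 kcal/mol under the calculated value.

Zero-point energy is the vibrational energy that a molecule retains even in its lowest vibrational state. With this term included, the saddle point stands at a 41.1 kcal/mol barrier in electronic energy with zero-point energy above the reactant at its lowest located minimum at ωB97M-V/def2-TZVP//B3LYP-D3(BJ)/def2-SVP in the gas phase. Next comes a 41.2 kcal/mol barrier in enthalpy above the reactant at its lowest located minimum at ωB97M-V/def2-TZVP//B3LYP-D3(BJ)/def2-SVP in the gas phase. The following kind of energy brings a 41.2 kcal/mol barrier in free energy (harmonic, 1 atm) above the reactant at its lowest located minimum at ωB97M-V/def2-TZVP//B3LYP-D3(BJ)/def2-SVP in the gas phase. Going from electronic energy to free energy (harmonic, 1 atm) at B3LYP-D3(BJ)/def2-SVP in the gas phase lowers the barrier, counted from the reactant at its lowest located minimum, by 4.3 kcal/mol. The treatment of low modes leads to a 41.0 kcal/mol barrier in free energy (low modes after Grimme, 1 atm) above the reactant at its lowest located minimum at ωB97M-V/def2-TZVP//B3LYP-D3(BJ)/def2-SVP in the gas phase. The other standard state gives a 41.2 kcal/mol barrier in free energy (harmonic, 1 M) above the reactant at its lowest located minimum at ωB97M-V/def2-TZVP//B3LYP-D3(BJ)/def2-SVP in the gas phase and a 41.0 kcal/mol barrier in free energy (low modes after Grimme, 1 M) above the reactant at its lowest located minimum at ωB97M-V/def2-TZVP//B3LYP-D3(BJ)/def2-SVP in the gas phase.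

The remaining question is where the count begins. The minimum at the reactant end of the path offers a starting point of its own. From there the climb comes out as a 45.5 kcal/mol barrier in electronic energy above the minimum at the reactant end of the path at ωB97M-V/def2-TZVP//B3LYP-D3(BJ)/def2-SVP in the gas phase.

What remains is where the step leads. This step has a reaction energy in electronic energy between the minima at the two ends of the path at B3LYP-D3(BJ)/def2-SVP in the gas phase that comes to 7.5 kcal/mol. The calculation also yields a reaction energy in electronic energy between the minima at the two ends of the path at ωB97M-V/def2-TZVP//B3LYP-D3(BJ)/def2-SVP in the gas phase that comes to 7.5 kcal/mol. Beside them stands a reaction energy in electronic energy between the separate, relaxed molecules of the two sides at ωB97M-V/def2-TZVP//B3LYP-D3(BJ)/def2-SVP in the gas phase that comes to 11.7 kcal/mol. The blind forecast of -6.0 kcal/mol for the reaction energy in electronic energy between the separate, relaxed molecules of the two sides at ωB97M-V/def2-TZVP//B3LYP-D3(BJ)/def2-SVP in the gas phase lies 17.7 kcal/mol under the calculated value.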